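Reading `C1CC1[C:2]#[N+:8][O-:9].C/[CH:5]=[CH:1]/C=O>>C[C@H:5]1[C:2](C2CC2)=[N:8][O:9][C@@H:1]1C=O`, the new bonds to make are C2-C5 and O9-C1. C5-C1 drops to a single bond. C2-N8 is drawn triple on the left and double on the right. N8 and O9 carry the formal charges on the left, and the right side is neutral. C5, C2, N8, O9 and C1 close into a five-membered ring in the product, with the cyclopropyl group on C2, the methyl group on C5 and the aldehyde group on C1.

The step drawn here, read from left to right, is a 1,3-dipolar cycloaddition of a nitrile oxide to an alkene.

The saddle point and the minima on both sides were optimised at B3LYP-D3(BJ)/def2-SVP in gas phase; every other level is a single point on those geometries. The saddle point has the reacting atoms in a ring of five atoms, and the aldehyde's carbonyl group is s-cis to the reacting C5-C1 double bond. How high is the barrier at each level, and how far does each number sit from the one at the geometry's own level?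

Barriers are counted from the separated molecules; unless something else is named they are given in electronic energy, in the gas phase, at B3LYP-D3(BJ)/def2-SVP. The starting value is a barrier in electronic energy above the separated molecules at B3LYP-D3(BJ)/def2-SVP in the gas phase that comes to 6.3 kcal/mol. Keeping the basis set, one single point gives a barrier in electronic energy above the separated molecules at B3LYP/def2-SVP//B3LYP-D3(BJ)/def2-SVP in the gas phase that comes to 14.7 kcal/mol. A second one on that basis set yields a barrier in electronic energy above the separated molecules at PBE0-D3(BJ)/def2-SVP//B3LYP-D3(BJ)/def2-SVP in the gas phase that comes to 6.4 kcal/mol. Now a new functional with two basis sets. The calculation has a barrier in electronic energy above the separated molecules at M06-2X/6-311+G(d,p)//B3LYP-D3(BJ)/def2-SVP in the gas phase that comes to 12.8 kcal/mol. Its partner entry is a barrier in electronic energy above the separated molecules at M06-2X/def2-TZVP//B3LYP-D3(BJ)/def2-SVP in the gas phase that comes to 15.2 kcal/mol. The remaining single point comes out with a barrier in electronic energy above the separated molecules at ωB97X-D/def2-TZVP//B3LYP-D3(BJ)/def2-SVP in the gas phase that comes to 14.3 kcal/mol.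

Now the two ends of the step, in the same order. The geometry's own level comes with a reaction energy of -37.4 kcal/mol in electronic energy between the separate, relaxed molecules of the two sides at B3LYP-D3(BJ)/def2-SVP in the gas phase. Next stands a reaction energy of -30.1 kcal/mol in electronic energy between the separate, relaxed molecules of the two sides at B3LYP/def2-SVP//B3LYP-D3(BJ)/def2-SVP in the gas phase. The calculation then has a reaction energy of -44.0 kcal/mol in electronic energy between the separate, relaxed molecules of the two sides at PBE0-D3(BJ)/def2-SVP//B3LYP-D3(BJ)/def2-SVP in the gas phase. The new functional brings a reaction energy of -43.4 kcal/mol in electronic energy between the separate, relaxed molecules of the two sides at M06-2X/6-311+G(d,p)//B3LYP-D3(BJ)/def2-SVP in the gas phase. Its second basis set brings a reaction energy of -40.7 kcal/mol in electronic energy between the separate, relaxed molecules of the two sides at M06-2X/def2-TZVP//B3LYP-D3(BJ)/def2-SVP in the gas phase. The list closes with a reaction energy of -39.7 kcal/mol in electronic energy between the separate, relaxed molecules of the two sides at ωB97X-D/def2-TZVP//B3LYP-D3(BJ)/def2-SVP in the gas phase.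

Back to the barrier, now as shifts, one level at a time. In electronic energy in the gas phase, the change from B3LYP-D3(BJ)/def2-SVP to B3LYP/def2-SVP//B3LYP-D3(BJ)/def2-SVP raises the barrier, counted from the separated molecules, by 8.4 kcal/mol. Next on the same basis set, in electronic energy in the gas phase, the change from B3LYP-D3(BJ)/def2-SVP to PBE0-D3(BJ)/def2-SVP//B3LYP-D3(BJ)/def2-SVP moves the barrier, counted from the separated molecules, by 0.0 kcal/mol, which counts as about the same. For the pair of basis sets, in electronic energy in the gas phase, the change from B3LYP-D3(BJ)/def2-SVP to M06-2X/6-311+G(d,p)//B3LYP-D3(BJ)/def2-SVP raises the barrier, counted from the separated molecules, by 6.4 kcal/mol. The partner of that entry is this: in electronic energy in the gas phase, the change from B3LYP-D3(BJ)/def2-SVP to M06-2X/def2-TZVP//B3LYP-D3(BJ)/def2-SVP raises the barrier, counted from the separated molecules, by 8.8 kcal/mol. To finish, in electronic energy in the gas phase, the change from B3LYP-D3(BJ)/def2-SVP to ωB97X-D/def2-TZVP//B3LYP-D3(BJ)/def2-SVP raises the barrier, counted from the separated molecules, by 8.0 kcal/mol.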